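How close can someone come to this transition state with nothing but the drawing to go on?

Let us begin with what the forecaster had in hand. It had the structures of the reactant and the product, the bonds that change, the level, the medium and the questions being asked. It had no number from the calculation: no energy, no distance, no bond order. Here is the step as it was drawn:

`NC(=O)[C:9](COC/[CH:1]=[CH:3]/[CH:4]=[CH2:5])=[CH2:8]>>NC(=O)[C@@:9]12COC[C@@H:1]1[CH:3]=[CH:4][CH2:5][CH2:8]2`

The step drawn here, read from left to right, is an intramolecular Diels-Alder reaction.

Read the left side atom by atom. C1, C3, C4 and C5 make up the diene, with double bonds at C3-C1 and C5-C4. C8 and C9 share the other double bond, and the amide group sits on C9. A chain of three atoms, carbon, oxygen and carbon, ties C9 to C1. On the right side, C5-C8 and C1-C9 are new bonds. C3-C1, C5-C4 and C8-C9 each drop to a single bond, and C4-C3 rises to a double bond. The product has a six-membered carbon ring fused to a five-membered ring that holds the oxygen.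

The forecaster reasoned that the amide group would be the one activating substituent. It should pull electron density out of the C8-C9 double bond and leave C8 as the electrophilic end. The forecaster expected C5 to bond to C8 more eagerly than C1 to C9. C9 would also become a quaternary centre, and that should delay its bond further. The forecaster concluded that C5-C8 would be shorter than C1-C9 at the saddle point.

For the barrier, the forecaster assumed a bare diene and alkene as its point of comparison. It reasoned that the amide and the tether would trim that height somewhat. The diene itself should bring no help, and the pull of a single amide should stay modest. The forecaster judged that the forming bonds would still be long at the saddle point. It expected the bond orders in the diene and the dienophile to be only partly shifted, so the transition state should sit centrally along the path.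

Now to the calculation, one item at a time. Along the path the bonds change in one stage. The saddle point in question is cis at the ring fusion and s-cis at the carbonyl group on C9.

Start with the bond at the unsubstituted end of the dienophile. The optimised saddle point has a C5-C8 distance of 2.15 Å at the transition state, and the forecast of 2.15 Å for C5-C8 was exactly right, which counts as a hit.

Now take the bond at the carbon that bears the amide group. The computed structure has a C1-C9 distance of 2.38 Å. The forecast of 2.45 Å for C1-C9 was 0.07 Å too long, which counts as a hit. C1-C9 at the transition state, 2.38 Å, is longer than C5-C8, 2.15 Å. For a yardstick, the path ends with a C5-C8 distance of 1.53 Å at the product end of the path and a C1-C9 distance of 1.58 Å.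

Distances alone leave open how far each bond has come. By bond order is meant the Wiberg bond order in the IAO basis, by charge the IAO charge, at B3LYP-D3(BJ)/def2-SVP. The new bonds carry a C5-C8 bond order of 0.41 at the transition state and a C1-C9 bond order of 0.25. Along the old diene chain stand a C4-C3 bond order of 1.36, a C5-C4 bond order of 1.48 and a C3-C1 bond order of 1.53. The old double bond of the dienophile shows a C8-C9 bond order of 1.47. The pair of new bonds has a synchronicity of 0.78 at the transition state. C5-C8 has made 41% of its change in bond order at the transition state, and C1-C9 has made 26% of its change in bond order. The two forming bonds have made 33% of their change in bond order on average. The blind forecast that the transition state would be central does not hold: the transition state is early.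

That leaves the energies. Here the level is ωB97M-V/def2-TZVP//B3LYP-D3(BJ)/def2-SVP in the gas phase, energies are told in electronic energy and a barrier is measured from the reactant at its lowest located minimum, save where something else is named. As a whole, the step comes to a reaction energy of -37.8 kcal/mol in electronic energy between the reactant and the product, each at its lowest located minimum at ωB97M-V/def2-TZVP//B3LYP-D3(BJ)/def2-SVP in the gas phase. The climb to the saddle point comes out as a 21.3 kcal/mol barrier in electronic energy above the reactant at its lowest located minimum at ωB97M-V/def2-TZVP//B3LYP-D3(BJ)/def2-SVP in the gas phase. The blind forecast of 23.0 kcal/mol for the barrier in electronic energy above the reactant at its lowest located minimum at ωB97M-V/def2-TZVP//B3LYP-D3(BJ)/def2-SVP in the gas phase was 1.7 kcal/mol too high, which counts as a hit.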